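`N[C:1]1=[CH:9]C[CH:2]=[N:3]N1`

Reading the drawing for my notes, there is an amino group on C1 and a ring nitrogen bearing a hydrogen right next to it: `N[C:1]1=[CH:9]C[CH:2]=[N:3]N1>>N[C:1]12N[N:3]1[CH:2]1C[CH:9]12`. This step is classed by the bonds that change in it: a carbon-carbon bond forms, a carbon-nitrogen bond forms, a carbon-carbon double bond becomes a single bond and a carbon-nitrogen double bond becomes a single bond; the other members are steps that start from one molecule, taken from a public data set and computed anew, that share this pattern. For the class it counts which bonds change and which of them share an atom, nothing else in the molecule; no member has more than 9 non-hydrogen atoms. The reactant is a six-membered ring with two adjacent nitrogens, and going round it I read C1, C9, a methylene carbon, C2, N3 and the nitrogen bearing a hydrogen. Its two double bonds are C1-C9 and C2-N3. C9 and C2 carry one hydrogen each and flank the methylene carbon. N3 carries no hydrogen, and together with C1 it flanks the other ring nitrogen. Between the two carbons on either side of the methylene, C2-C9 forms. Between the two atoms on either side of the hydrogen-bearing nitrogen, C1-N3 forms. C1-C9 drops to a single bond, and C2-N3 drops to a single bond. The product has three new rings and no double bond: a three-membered ring of C2, C9 and the methylene carbon, a three-membered ring of C1, N3 and the other nitrogen, and between them a four-membered ring of C1, C9, C2 and N3. C1 now bears four non-hydrogen neighbours, one of them the amino group, and N3 has three ring bonds. On geometries from B3LYP-D3(BJ)/def2-SVP throughout: electronic energies in the gas phase, with barriers from the minimum at the reactant end of the path. From M06-2X/def2-TZVP to ωB97M-V/def2-TZVP this step's barrier goes from 80.6 kcal/mol to 79.8 kcal/mol: by -0.8 kcal/mol. That move has a median of -1.3 kcal/mol in its class (91 steps computed alike) and runs from -2.8 kcal/mol to +0.5 kcal/mol in eight of ten: this step lies inside that span. The class's median move, -1.3 kcal/mol, is smaller than the allowance, so it is the allowance that counts; what carries over to a next step computed alike is the barrier at M06-2X/def2-TZVP plus the class's median, with an allowance of 1.8 kcal/mol, as an estimate of the barrier at ωB97M-V/def2-TZVP: the sum lay that near in eight of ten or more of the steps counted. Taken as it is, this step's barrier at M06-2X/def2-TZVP misses the one at ωB97M-V/def2-TZVP by 0.8 kcal/mol; with the median added it reads 79.3 kcal/mol and misses by 0.5 kcal/mol: within the allowance. This step is one of the 91 steps counted.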